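What did the forecaster have to work with? Two drawn reactants, `[H]/N=[C:3](/C)[CH:7]=C` and `CC[OH:1]`, the two drawn products, `[H]/N=[C:3](/C)[O:1]CC` and `C=[CH2:7]`, and the list of bonds that change. It had no geometry of the saddle point and no energy of any kind.

What do the structures themselves say? In the reactants, C3 carries the imine nitrogen, a methyl group and the vinyl carbon C7, and O1 of the alcohol carries H1. In the products, O1 sits on C3 and the former H1 sits on C7. Two bonds form, H1-C7 and O1-C3. Two bonds break, O1-H1 and C3-C7. The imine double bond is drawn the same on both sides. The four reacting atoms close a ring of four at the transition state.

How did the forecaster reason toward a barrier? The forecaster argued that a four-membered exchange of single bonds has poor overlap. It reasoned that the hydrogen would have to bridge oxygen and carbon while the bond between the two carbons is only partly broken. From this it expected a large barrier, of the size it thought typical for an uncatalysed four-centre exchange.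

How did it place the transition state? The forecaster weighed the two bonds lost against the two bonds made and expected the balance to be close to even. It concluded that the transition state should be central.

What did it expect of the lengths? The forecaster pictured C3-C7 as clearly stretched beyond a normal single bond. It pictured H1 as roughly shared between O1 and C7, and it expected H1-C7 to be correspondingly long.

The saddle point and the energies are the RGD1 data set's: electronic energies at B3LYP-D3/TZVP in the gas phase, each side as the set optimised it, each molecule on its own. The set assigned the saddle point to this reaction with a trained classifier and reports no path followed from it at a DFT level. Bond orders (Wiberg, IAO basis) and IAO charges are ours, at B3LYP-D3(BJ)/def2-SVP on the set's geometries.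

Where does the hydrogen sit at the saddle point? The optimised structure has an H1-C7 distance of 1.32 Å at the transition state, beside an O1-H1 distance of 1.28 Å. On the carbon side of that pair: the forecast of 1.45 Å for H1-C7 was 0.13 Å too long, which counts as a hit.

How long are the two bonds at C3? The computed geometry shows a C3-C7 distance of 2.12 Å and an O1-C3 distance of 1.98 Å. For the breaking one, the forecast of 2.10 Å for C3-C7 was 0.02 Å too short, which counts as a hit.

What do the bond orders say of the same picture? For the two forming bonds, the bond order of H1-C7 at the transition state, 0.46, is larger than that of O1-C3, 0.36. For the two breaking bonds, the bond order of O1-H1 at the transition state, 0.35, and that of C3-C7, 0.32, are about the same.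

How far has each bond come? Among the breaking bonds, C3-C7 has made 69% of its change in bond order at the transition state, and O1-H1 has made 60% of its change in bond order. Among the forming bonds, H1-C7 has made 48% of its change in bond order, and O1-C3 has made 35% of its change in bond order. At C3 itself, C3-C7 is further along than O1-C3 at the transition state. At the oxygen, at the transition state, O1-C3 is less advanced than O1-H1. Over the whole ring, on average the four forming and breaking bonds stand at 53% of their change in bond order at the transition state. The blind forecast that the transition state would be central holds: the saddle point is central.

What is the energy balance between the two sides? The calculation finds a reaction energy of -1.1 kcal/mol. The way back has a reverse barrier of 76.5 kcal/mol above the separate products.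

How high is the saddle point in the forward direction? The computed answer is a 75.4 kcal/mol barrier above the separate reactants. Against that figure, the blind forecast of 60.0 kcal/mol for the barrier was 15.4 kcal/mol too low.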